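`FC(F)(F)/[CH:2]=[CH:4]/CCC/[CH:7]=[C:1](\Cl)[CH:5]=[CH2:8]`

A trifluoromethyl group sits on C2, a chlorine sits on C1 next to C7, and a three-carbon chain links C4 to C7, as drawn in `FC(F)(F)/[CH:2]=[CH:4]/CCC/[CH:7]=[C:1](\Cl)[CH:5]=[CH2:8]>>FC(F)(F)[C@H:2]1[CH2:8][CH:5]=[C:1](Cl)[C@@H:7]2CCC[C@@H:4]21`.

As drawn, from left to right, this step is an intramolecular Diels-Alder reaction.

What changes in the drawing? Two bonds form, C8-C2 and C7-C4. C5-C1 rises to a double bond, while C8-C5, C1-C7 and C2-C4 each drop to a single bond. The product holds a six-membered ring fused to a five-membered ring, and at the saddle point that fusion is cis.

How hard should this closure be? The forecaster reasoned that the trifluoromethyl group would pull down the empty orbital of the C2-C4 double bond. It thought that the chlorine on C1 should affect the barrier only slightly. The forecaster argued that the chain would hold the two partners close, but that it would force a twisted approach. It expected an electronic barrier somewhat below that of an unactivated case. The forecaster reasoned that two pi bonds giving way to two sigma bonds should release much energy. It expected the new fused rings and the trifluoromethyl group to take part of that back.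

Which number is the barrier? The level is ωB97M-V/def2-TZVP//B3LYP-D3(BJ)/def2-SVP in the gas phase, the energies are given in electronic energy and a barrier is counted from the reactant at its lowest located minimum, unless something else is named. The calculation finds a 26.5 kcal/mol barrier above the reactant at its lowest located minimum, in electronic energy at ωB97M-V/def2-TZVP//B3LYP-D3(BJ)/def2-SVP in the gas phase. The blind forecast of 25.5 kcal/mol for the barrier in electronic energy above the reactant at its lowest located minimum at ωB97M-V/def2-TZVP//B3LYP-D3(BJ)/def2-SVP in the gas phase lies 1.0 kcal/mol under the calculated value and counts as a hit.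

What do the other kinds of energy say? With the zero-point term, the figure is a 26.8 kcal/mol barrier above the reactant at its lowest located minimum, in electronic energy with zero-point energy at ωB97M-V/def2-TZVP//B3LYP-D3(BJ)/def2-SVP in the gas phase. Enthalpy comes next, with a 25.7 kcal/mol barrier above the reactant at its lowest located minimum, in enthalpy at ωB97M-V/def2-TZVP//B3LYP-D3(BJ)/def2-SVP in the gas phase.

The free energy of activation is the difference in free energy between the saddle point and the reactant, with heat and entropy terms counted in. Here the harmonic treatment has a 29.0 kcal/mol barrier above the reactant at its lowest located minimum, in free energy (harmonic, 1 atm) at ωB97M-V/def2-TZVP//B3LYP-D3(BJ)/def2-SVP in the gas phase. Treating the low modes after Grimme yields a 28.2 kcal/mol barrier above the reactant at its lowest located minimum, in free energy (low modes after Grimme, 1 atm) at ωB97M-V/def2-TZVP//B3LYP-D3(BJ)/def2-SVP in the gas phase. The other standard state comes last. For the harmonic treatment it carries a 29.0 kcal/mol barrier above the reactant at its lowest located minimum, in free energy (harmonic, 1 M) at ωB97M-V/def2-TZVP//B3LYP-D3(BJ)/def2-SVP in the gas phase. With the low modes after Grimme, it carries a 28.2 kcal/mol barrier above the reactant at its lowest located minimum, in free energy (low modes after Grimme, 1 M) at ωB97M-V/def2-TZVP//B3LYP-D3(BJ)/def2-SVP in the gas phase.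

From where does the count start? The path itself begins in a minimum of its own. Counted from there, the climb comes to a 24.9 kcal/mol barrier above the minimum at the reactant end of the path, in electronic energy at ωB97M-V/def2-TZVP//B3LYP-D3(BJ)/def2-SVP in the gas phase.

Where does the step lead? The path shows a reaction energy of -41.4 kcal/mol between the minima at the two ends of the path, in electronic energy at ωB97M-V/def2-TZVP//B3LYP-D3(BJ)/def2-SVP in the gas phase. The calculation also reports a reaction energy of -37.3 kcal/mol between the minima at the two ends of the path, in electronic energy at B3LYP-D3(BJ)/def2-SVP in the gas phase. The step shows a reaction energy of -39.9 kcal/mol between the reactant and the product, each at its lowest located minimum, in electronic energy at ωB97M-V/def2-TZVP//B3LYP-D3(BJ)/def2-SVP in the gas phase. The blind forecast of -37.0 kcal/mol for the reaction energy in electronic energy between the reactant and the product, each at its lowest located minimum at ωB97M-V/def2-TZVP//B3LYP-D3(BJ)/def2-SVP in the gas phase lies 2.9 kcal/mol over the calculated value.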